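`O=[N+]([O-])c1ccc([C:4]2=[CH:7][C:9](=O)[C@H:2]2F)cc1`

The bond that has to break is C9-C2, and no bond forms between atoms that are unconnected in the reactant: C9-C7 rises to a double bond, C4-C2 rises to a double bond, and C7-C4 drops to a single bond. With labels on the reacting atoms, the whole change is written `O=[N+]([O-])c1ccc([C:4]2=[CH:7][C:9](=O)[C@H:2]2F)cc1>>O=[N+]([O-])c1ccc(/[C:4]([CH:7]=[C:9]=O)=[CH:2]\F)cc1`.

The reactant, `O=[N+]([O-])c1ccc([C:4]2=[CH:7][C:9](=O)[C@H:2]2F)cc1`, is a ketone built on a four-membered carbocycle with one double bond in the ring. The carbonyl carbon C9 is bonded to C7 and to C2. C7 bears one hydrogen and is double-bonded to C4. C4 bears a phenyl ring, and that ring carries a nitro group at the position para to C4. C2 bears one hydrogen and one fluorine, is bonded to C4 as well as to C9, and is the one stereocentre of the reactant. The fluorine therefore stands on a ring atom next to the carbonyl carbon, and the aryl group stands on the ring atom next to the fluorine-bearing carbon.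

The product, `O=[N+]([O-])c1ccc(/[C:4]([CH:7]=[C:9]=O)=[CH:2]\F)cc1`, holds no four-membered ring. Its oxygen stays on C9, and the oxygen, C9 and C7 now form a cumulated chain in which C9 is the central atom. C7 keeps its hydrogen. C4 keeps the aryl group, with the nitro group unchanged at its para position, and is the branching atom of the chain, bonded to C7 and to C2. C2 is a terminal carbon with its fluorine and its hydrogen. The stereocentre of the reactant has given way to a stereogenic double bond, and as drawn the fluorine and the aryl group stand on the same side of it.

30 reactions that we have computed ourselves make up a card of this reaction's class: each, as drawn, an electrocyclic ring opening of a cyclobutenone to a vinylketene, each with a path that joins its two ends; all of them are computed here along the path that forms the new stereogenic double bond in the (Z) form, and start from a 4-fluorocyclobutenone with a group at position 3. The level is ωB97M-V/def2-TZVP//B3LYP-D3(BJ)/def2-SVP in the gas phase, the energies are electronic, and a barrier counts from the minimum at the reactant end of the path. The card's median barrier is 26.0 kcal/mol, and eight of ten of its barriers lie between 24.6 kcal/mol and 38.5 kcal/mol. How far such an estimate carries, the members show: left out in turn and given the median of the others, they are missed by 3.0 kcal/mol on the mean; for 77% of them the estimate lies within two kcal/mol. Made without this reaction, the estimate is 26.0 kcal/mol. Computed for this reaction itself, the barrier is 25.7 kcal/mol. Among the card's barriers this one lies inside the span that holds eight of ten. The estimate came out 0.3 kcal/mol too high, a miss smaller than the card's mean error of 3.0 kcal/mol. At the saddle point, C9-C2: between 2.07 Å and 2.12 Å in eight of ten of the card's reactions, 2.10 Å by the card's estimate, 2.08 Å in the calculation. As judged by how far its bonds have changed, the saddle point is central.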